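The bonds that have to be made and broken in `C[N+:4](C)([CH2-:3])[CH2:7][CH2:2]C1CCC1>>C[N:4](C)[CH3:3].C1CC([CH:2]=[CH2:7])C1` are these: H2-C3 forms, H2-C2 breaks and C7-N4 breaks. As drawn, from left to right, this step is an alpha',beta elimination of a free ammonium ylide over five centres, the ylide carbon taking the beta hydrogen, giving an alkene and a tertiary amine. The reactant `[CH2-:3][N+:4](C)(C)[CH2:7][CH2:2]C1CCC1` is a single molecule with two formal charges, a positive one on N4 and a negative one on C3. N4 is a quaternary nitrogen bearing two methyl groups, the methylene carbon C3 and the methylene carbon C7. C7 is joined to C2, and C2 is a methylene carbon that holds H2, a second hydrogen and a cyclobutyl group. The named atoms make up one open chain running from C3 through N4, C7 and C2 to H2, with C3 and H2 at its two ends. The cyclobutyl group is a ring of four carbon atoms. The product side holds two molecules, and neither carries a formal charge. One of them, `C[N:4](C)[CH3:3]`, is trimethylamine, with a neutral N4, and C3 is now a methyl group that includes H2. The other, `[CH2:7]=[CH:2]C1CCC1`, is vinylcyclobutane, in which C2-C7 rises to a double bond. C7 is its terminal methylene carbon, and C2 is the alkene carbon that holds the cyclobutyl group and one hydrogen. For both reaction energies the reactant side's energy is taken off the product side's: a difference between the separate, relaxed molecules of the two sides; the class is one in which one molecule becomes two; geometries, harmonic frequencies and energies are all computed at B3LYP-D3(BJ)/def2-SVP in the gas phase. A correction of -3.0 kcal/mol leads from this step's reaction energy of -40.7 kcal/mol in electronic energy to -43.7 kcal/mol with zero-point energy. Every vibration keeps some energy even at absolute zero, its zero-point energy; one molecule ends as two, so some vibrations have turned into free motion, and the product side holds less zero-point energy. Class aside, over 8,144 computed steps in which one molecule becomes two, none larger than 24 non-hydrogen atoms, the median correction is -3.8 kcal/mol, four in five from -5.0 kcal/mol to -2.4 kcal/mol; so a step of no known class is estimated by its electronic reaction energy less 3.8 kcal/mol, with 1.4 kcal/mol as the margin. -3.4 kcal/mol is the median correction of 34 counted steps of this one class; four in five of them lie from -3.7 kcal/mol to -3.0 kcal/mol; this step lies at the upper end of that range. With the class known, take 3.4 kcal/mol off a further step's electronic reaction energy to get the one with zero-point energy, with a margin of 0.4 kcal/mol, as far as that range reaches from the median; the two margins come from how far the corrections scatter; the error of the level itself is in neither. The coarser rule, worked on this step, gives -44.5 kcal/mol where the calculation has -43.7 kcal/mol: 0.8 kcal/mol apart, inside the coarser rule's margin of 1.4 kcal/mol. The class's rule yields -40.7 kcal/mol less 3.4 kcal/mol, that is -44.1 kcal/mol, and leaves 0.4 kcal/mol to the computed -43.7 kcal/mol: inside the class's margin of 0.4 kcal/mol; of the two the class's rule lands nearer.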